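Look at the board, everyone: `C[C@H](C[S@+:5](c1ccccc1/N=C/c1c([O-])ccc2ccccc12)[O-:7])c1ccccc1.C([CH2:2][Br:9])=C>>C=C[CH2:2][O:7][S@+:5](C[C@@H](C)c1ccccc1)c1ccccc1/N=C/c1c([O-])ccc2ccccc12.[Br-:9]`. Begin with the neighbours of the reacting atoms. C2 is a methylene carbon, and it bears Br9 and a vinyl group. O7 carries a formal negative charge and is bonded to S5, which carries a formal positive charge. What else is on S5? It bears a benzene ring and a chain whose second carbon holds a methyl group and a phenyl group. That benzene ring carries a nitrogen, double-bonded to a carbon attached to a naphthalene ring, and the naphthalene ring holds a second oxygen with a formal negative charge. This second oxygen is outside the bonds that change.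

What has to change? O7-C2 forms and C2-Br9 breaks, and Br9 is bromide in the products. The drawing shows a substitution of halide by an anion. So you have three questions. How long are these bonds at the transition state, which partner gives up electrons, and what is the barrier?

Take the lengths. The allyl bromide has C2-Br9 at 1.97 Å at the start of the path. The saddle point shows O7-C2 measuring 1.89 Å and C2-Br9 at 2.66 Å at the saddle. The product has O7-C2 at 1.46 Å at the product end.

How do the bonds look in terms of bond order? A word on the yardstick: GFN2-xTB yielded both the charges and the Wiberg bond orders. The transition state has an O7-C2 bond order of 0.40 at the transition state and a C2-Br9 bond order of 0.36. The neighbouring bond S5-O7 shows an S5-O7 bond order of 1.47.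

Which partner gives electrons? The substrate has given up charge at the transition state, and the allyl bromide has taken up charge at the transition state.

Now, how high is the step? One convention for the energy: barriers count from the complex of the two partners, as gas-phase free energy (low modes after Grimme, 1 atm and 298 K), unless noted. The source of both geometries and energies is a neural network potential named OrbMol v2. The step comes out with a barrier of 24.7 kcal/mol. The barrier belongs to a single initial conformer. The potential approximates ωB97M-V/def2-TZVPD.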